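This case begins with the groups on the reacting atoms. In `[O-:6][N+:2]#[C:3]c1cccs1`, C3 bears a thiophene ring, attached through a ring carbon next to sulfur, and is bonded to N2, which in turn carries O6; N2 has a formal positive charge and O6 a formal negative one. In `C[C:9](C)=[CH:4]F`, C4 bears one fluorine and one hydrogen, while its double-bond partner C9 bears two methyl groups. The reaction as drawn is `c1csc([C:3]#[N+:2][O-:6])c1.C[C:9](C)=[CH:4]F>>C[C:9]1(C)[O:6][N:2]=[C:3](c2cccs2)[C@H:4]1F`.

The step drawn here, read from left to right, is a 1,3-dipolar cycloaddition of a nitrile oxide to an alkene. Two bonds form, C3-C4 and O6-C9, while N2-C3 drops to a double bond and C4-C9 drops to a single bond. In the product, the fluorine stands on the carbon attached to C3, and the two methyl groups stand on the carbon attached to O6.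

The saddle point and the minima on both sides were optimised at B3LYP-D3(BJ)/def2-SVP in gas phase, and at that saddle point the reacting atoms form a ring of five atoms. The other two levels are single points on those geometries. How high is the barrier at each of the three levels, what is the reaction energy, and how large is the shift from the geometry's own level? The discussion covers these levels and this one saddle point.

What follows is electronic energy at B3LYP-D3(BJ)/def2-SVP in the gas phase, with each barrier counted from the separated molecules, wherever nothing else is named. The calculation gives a barrier of 10.1 kcal/mol at B3LYP-D3(BJ)/def2-SVP in the gas phase, in electronic energy, above the separated molecules. For the overall step it gives a reaction energy of -44.5 kcal/mol at B3LYP-D3(BJ)/def2-SVP in the gas phase, in electronic energy, between the separate, relaxed molecules of the two sides.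

The first single-point level yields a barrier of 15.6 kcal/mol at M06-2X/6-311+G(d,p)//B3LYP-D3(BJ)/def2-SVP in the gas phase, in electronic energy, above the separated molecules. Its figure for the overall step is a reaction energy of -50.7 kcal/mol at M06-2X/6-311+G(d,p)//B3LYP-D3(BJ)/def2-SVP in the gas phase, in electronic energy, between the separate, relaxed molecules of the two sides. With B3LYP-D3(BJ)/def2-SVP as the reference, M06-2X/6-311+G(d,p)//B3LYP-D3(BJ)/def2-SVP gives a barrier, counted from the separated molecules, that is 5.5 kcal/mol higher, in electronic energy in the gas phase.

The second single-point level uses another functional with the same basis set, and it yields a barrier of 15.6 kcal/mol at ωB97X-D/6-311+G(d,p)//B3LYP-D3(BJ)/def2-SVP in the gas phase, in electronic energy, above the separated molecules. For the overall step, this level gives a reaction energy of -48.6 kcal/mol at ωB97X-D/6-311+G(d,p)//B3LYP-D3(BJ)/def2-SVP in the gas phase, in electronic energy, between the separate, relaxed molecules of the two sides. With B3LYP-D3(BJ)/def2-SVP as the reference, ωB97X-D/6-311+G(d,p)//B3LYP-D3(BJ)/def2-SVP gives a barrier, counted from the separated molecules, that is 5.5 kcal/mol higher, in electronic energy in the gas phase.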